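`CC(C)[C:3]#[N+:9][O-:5].C[C:1]#[C:4]Br>>CC(C)[c:3]1[n:9][o:5][c:1](C)[c:4]1Br`

`CC(C)[C:3]#[N+:9][O-:5].C[C:1]#[C:4]CO>>CC(C)[c:3]1[n:9][o:5][c:1](C)[c:4]1CO`

The two reactions shown share their class: either one, taken from left to right as drawn, is a 1,3-dipolar cycloaddition of a nitrile oxide to an alkyne.

The single change between the two structures is the group on C4: a bromine atom in the bromo member, a hydroxymethyl group in the hydroxymethyl member. The left-hand side of each reaction holds two separate molecules. One is the nitrile oxide, the same in both members, with an isopropyl group on C3, a triple bond between C3 and N9, a positive formal charge on N9 and a negative one on O5. The other is the alkyne, with a triple bond between C4 and C1, a methyl group on C1 and the varied group on C4. The right-hand side of each reaction is one molecule with a five-membered ring of C3, N9, O5, C1 and C4. For both members, two bonds form: C3-C4 and O5-C1. The two triple bonds are gone, each atom pair now joined by a ring bond, and the formal charges on N9 and O5 are gone too. In the bromo member, the bromine atom is bonded directly to C4, an atom whose bonds change, on both sides. In the hydroxymethyl member, the methylene carbon is bonded directly to C4 on both sides, and the hydroxyl oxygen stands two bonds from C4.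

Structures are not part of the comparison: reactants and products are the gas-phase ones in both media; right-hand side less left-hand side, taken between the separate, relaxed molecules of the two sides: that is either member's reaction energy; which member has the lower, that is the more negative, reaction energy is said only for differences above 1.0 kcal/mol; neither the kind of energy nor the level changes: each number is an electronic reaction energy at B3LYP-D3(BJ)/def2-SVP.

The bromo member's reaction energy in the gas phase amounts to -85.4 kcal/mol, the hydroxymethyl member's to -83.0 kcal/mol: a difference of 2.4 kcal/mol, and the bromo member lies lower.

For the reaction energy in a conductor-like polarizable continuum model of toluene the calculation returns -84.0 kcal/mol for the bromo member and -81.8 kcal/mol for the hydroxymethyl member, so that the bromo member lies 2.2 kcal/mol lower.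

Run the hydroxymethyl member's reaction forwards and the bromo member's backwards, on paper: the energy of that exchange is the hydroxymethyl member's reaction energy less the bromo member's.

From the gas phase to the conductor-like model of toluene, +1.4 kcal/mol is the shift of the bromo member's reaction energy and +1.2 kcal/mol that of the hydroxymethyl member's; the difference was +2.4 kcal/mol and becomes +2.2 kcal/mol: a change of 0.2 kcal/mol.

Within the class (245 counted pairs from 172 reactions), the median shift of a reaction energy is 1.2 kcal/mol in size, the median change of a difference 0.2 kcal/mol; eight in ten differences change by 0.4 kcal/mol or less; of 156 pairs with a lower member in the gas phase, that member is still the lower in the conductor-like model of toluene in 147, the other one in none, and the call is too close in 9; this pair was itself counted for the class.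

On a further pair from this class, the difference in the conductor-like model of toluene can be put equal to the one in the gas phase, a rule that is off by 0.4 kcal/mol or less eight times out of ten; in 147 of the 156 ranked pairs the lower member stays the same; for a single reaction energy the median shift is 1.2 kcal/mol: at least twice a difference's 0.2 kcal/mol; what is measured is the change of medium, not the error of the continuum model.

This pair's own difference changes by 0.2 kcal/mol between the two settings, within the rule's 0.4 kcal/mol; and the bromo member keeps the lower reaction energy from the gas phase to the conductor-like model of toluene.

How often such an estimate holds was counted on some computed cases of the class; for further cases it may hold less often.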